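`CC(=O)[N-:1]/[N+:5](C)=[N:9]/C.Br[C:3]#[CH:6]`

Structures first. An acetyl group sits on N1, the atom with the formal negative charge, in this step: `CC(=O)[N-:1]/[N+:5](C)=[N:9]/C.Br[C:3]#[CH:6]>>CC(=O)[N:1]1[N:5](C)[N:9](C)[C:3](Br)=[CH:6]1`. N5 carries a methyl group and the formal positive charge. N9 carries the other methyl group. The chain runs from N1 through N5 to N9, and I take N1 and N9 as its two ends. On the alkyne partner, C3 carries the bromine and C6 carries the hydrogen. Those two carbons are the two ends of the alkyne.

Now the bonds. I count two that form: N9-C3 and N1-C6. So N9 takes the carbon with the bromine, and N1 takes the carbon with the hydrogen. N5 gets no bond to either carbon. In the drawing, N9-N5 is double on the left and single on the right. C3-C6 is triple on the left and double on the right.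

The product holds a five-membered ring. It carries no formal charge on any atom. I read off the neighbours: the acetyl group on N1 stands next to the carbon with the hydrogen, and the bromine stands next to the methyl group on N9.

The step drawn here, read from left to right, is a 1,3-dipolar cycloaddition of an azimine to an alkyne.

What the drawing leaves open is how high the climb is and where its top lies. I fix my terms now. Bond orders are Wiberg bond orders in the IAO basis. What follows is electronic energy at B3LYP-D3(BJ)/def2-SVP in the gas phase wherever nothing else is named, with each barrier counted from the complex of the two partners.

I keep my eye on N9-C3 and N1-C6 along the path. 25% into the stretch of the path in which the bonds change, the electronic energy at B3LYP-D3(BJ)/def2-SVP in the gas phase stands at 13.0 kcal/mol above the complex of the two partners; N9-C3 is 2.45 Å long (bond order 0.15), N1-C6 is 2.28 Å long (0.18).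

Where does the transition state lie? The transition state comes at 39% of the stretch of the path in which the bonds change.

How high is the climb? It comes out as a 14.4 kcal/mol barrier in electronic energy above the complex of the two partners at B3LYP-D3(BJ)/def2-SVP in the gas phase. Beside it stands a 19.2 kcal/mol barrier in electronic energy above the complex of the two partners at ωB97M-V/def2-TZVP//B3LYP-D3(BJ)/def2-SVP in the gas phase.

How far have the two forming bonds come at the transition state? The two forming bonds have made 27% of their change in bond order at the transition state, on average: by that measure (under 40% early, over 60% late) it is early; where it lies on the way, in per cent of the stretch, is another measure.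

Along the path the bonds change in one stage.

I return to N9-C3 and N1-C6. 51% into the stretch of the path in which the bonds change, the electronic energy at B3LYP-D3(BJ)/def2-SVP in the gas phase stands at 13.1 kcal/mol above the complex of the two partners; N9-C3 is 2.13 Å long (bond order 0.40), N1-C6 is 2.01 Å long (0.45).

The point at 51% of that stretch is not the path's end: its energy stands 74.0 kcal/mol above the minimum at the product end of the path. The calculation gives a reaction energy of -60.9 kcal/mol in electronic energy between the minima at the two ends of the path at B3LYP-D3(BJ)/def2-SVP in the gas phase.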